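`C[C:6](=O)[O:5]/[CH:4]=[C:7](/CC#N)[C:1](C)=[O:9]>>C[C:6](=O)[O:9]/[C:1](C)=[C:7](/CC#N)[CH:4]=[O:5]`

`COC(OC)/[C:7](=[CH:4]/[O:5][C:6](C)=O)[C:1](C)=[O:9]>>COC(OC)/[C:7]([CH:4]=[O:5])=[C:1](\C)[O:9][C:6](C)=O`

The two reactions drawn here belong to one class: read from left to right, each is a 1,5-shift of an acyl group between the two oxygens of an enol ester of a 1,3-dicarbonyl compound.

One thing separates the two drawings: the group on C7. The cyanomethyl member carries a methylene bearing a cyano group there, and the dimethoxymethyl member carries a single carbon bearing a hydrogen and two methoxy groups. The rest is common to both molecules. Each is built on a three-carbon chain, C4, C7 and C1, with an oxygen at either end. C4 carries a hydrogen and O5, and it is double-bonded to C7. O5 is the ester oxygen of an acetate whose carbonyl carbon is C6. C1 is a ketone carbon with a methyl group and the carbonyl oxygen O9, and it is singly bonded to C7.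

In both reactions, O9-C6 forms and O5-C6 breaks, so the acetyl group passes from O5 to O9. In the same step, C4-O5 and C1-C7 each rise to a double bond, while O9-C1 and C7-C4 each drop to a single bond. Each product is an aldehyde at C4 and an enol acetate at C1. The changed group sits on C7, an atom that forms and breaks no bond of its own. C7 stands next to C4 and C1, the carbons that hold the two reacting oxygens, and the group stays on C7 in the product.

Gaps of 1.0 kcal/mol or less are left uncalled; all barriers here are electronic energies from one level, B3LYP-D3(BJ)/def2-SVP; a barrier means, for both members, the height above the reactant at its lowest located minimum; both media are asked on one set of geometries, optimised in the gas phase.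

The cyanomethyl member comes to a barrier of 18.0 kcal/mol in the gas phase, the dimethoxymethyl member to one of 13.2 kcal/mol; between the two lies a gap of 4.8 kcal/mol, the dimethoxymethyl member being the lower.

In a conductor-like polarizable continuum model of acetonitrile the calculation gives 18.0 kcal/mol for the cyanomethyl member and 15.6 kcal/mol for the dimethoxymethyl member; the dimethoxymethyl member's is the lower by 2.4 kcal/mol.

The barriers move by 0.0 kcal/mol for the cyanomethyl member and by +2.4 kcal/mol for the dimethoxymethyl member between the gas phase and the conductor-like model of acetonitrile; the dimethoxymethyl member's barrier less the cyanomethyl member's makes a gap of -4.8 kcal/mol before the change and of -2.4 kcal/mol after, a move of 2.4 kcal/mol.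

Among 311 counted pairs that 235 reactions of the class form, barriers move by 0.5 kcal/mol in the median, gaps by 0.3 kcal/mol, each taken without its sign; in eight of ten pairs the gap moves by 0.8 kcal/mol at most; among the 175 pairs with a called gap in the gas phase the order is the same in the conductor-like model of acetonitrile for 149, the other way round for none and too close to call for 26; this pair is one of those counted.

When a further pair of the class is taken up, the estimate of the gap in the conductor-like model of acetonitrile is the gap in the gas phase, to within 0.8 kcal/mol in eight cases of ten; the barriers themselves move somewhat further: 0.5 kcal/mol in the median against 0.3 kcal/mol, less than twice as far; what is counted is how the change of medium carries through a pair, not the error of the continuum model.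

Here the gap moves by 2.4 kcal/mol and so lies beyond the 0.8 kcal/mol that eight of ten keep; and the order stands: the lower barrier is the dimethoxymethyl member's in the gas phase and in the conductor-like model of acetonitrile.

How often such an estimate holds was counted on some computed cases of the class; for further cases it may hold less often.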